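`CC(=O)Oc1ccc([C:7]2=[CH:6][C:8](=[O:4])[C:10](=[O:5])[O:1]2)cc1`

The five-membered ring of the reactant holds one oxygen, O1, and four carbons. C10 stands between O1 and C8 and carries the exocyclic oxygen O5, while C8 carries O4. C6 bears one hydrogen and links C8 to C7, and C7 bears a phenyl ring with an acetoxy group in the para position. The step as drawn is `CC(=O)Oc1ccc([C:7]2=[CH:6][C:8](=[O:4])[C:10](=[O:5])[O:1]2)cc1>>CC(=O)Oc1ccc([C:7]([CH:6]=[C:8]=[O:4])=[O:1])cc1.[C-:10]#[O+:5]`.

The step drawn here, read from left to right, is a loss of carbon monoxide from a furan-2,3-dione to an alpha-oxoketene.

Two bonds break, O1-C10 and C10-C8, and C10 leaves with O5 as carbon monoxide, while O1-C7 and C6-C8 become double bonds and C6-C7 becomes a single bond.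

From the structures, one would expect both breaking bonds to be weak for their type. The forecaster reasoned that C10-C8 should be fragile because it joins two adjacent carbonyl carbons. It reasoned that O1-C10 would be a lactone bond with little stabilization in a small ring. The departing fragment should gain the very strong triple bond of carbon monoxide. The forecaster argued that the transition state would need an asymmetric ring opening and would lack the stabilization of a pericyclic process. For the whole step, the forecaster reasoned that the new triple bond, the ketene pi bond and the opening of the ring would offset the two lost sigma bonds. The balance should still be uphill in electronic energy.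

Unless something else is named, an energy here is an electronic energy at ωB97M-V/def2-TZVP on geometries from B3LYP-D3(BJ)/def2-SVP in the gas phase, and a barrier is counted from the reactant at its lowest located minimum.

The calculation finds a 28.2 kcal/mol barrier in electronic energy above the reactant at its lowest located minimum at ωB97M-V/def2-TZVP//B3LYP-D3(BJ)/def2-SVP in the gas phase. On the height of this step, the blind forecast of 33.0 kcal/mol for the barrier in electronic energy above the reactant at its lowest located minimum at ωB97M-V/def2-TZVP//B3LYP-D3(BJ)/def2-SVP in the gas phase lies 4.8 kcal/mol over the calculated value.

That one saddle point can be quoted on other energy scales. The first of them brings a 25.4 kcal/mol barrier in electronic energy with zero-point energy above the reactant at its lowest located minimum at ωB97M-V/def2-TZVP//B3LYP-D3(BJ)/def2-SVP in the gas phase.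

The enthalpy of activation is the difference in heat content between the saddle point and the reactant, with zero-point and thermal terms included beside the electronic energy.

The saddle point then stands at a 26.1 kcal/mol barrier in enthalpy above the reactant at its lowest located minimum at ωB97M-V/def2-TZVP//B3LYP-D3(BJ)/def2-SVP in the gas phase. The next scale shows a 23.9 kcal/mol barrier in free energy (harmonic, 1 atm) above the reactant at its lowest located minimum at ωB97M-V/def2-TZVP//B3LYP-D3(BJ)/def2-SVP in the gas phase. A different treatment of the low modes and a change of standard state bring a 24.4 kcal/mol barrier in free energy (low modes after Grimme, 1 M) above the reactant at its lowest located minimum at ωB97M-V/def2-TZVP//B3LYP-D3(BJ)/def2-SVP in the gas phase.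

The structures can also stay fixed while the method changes. With the saddle point and the minima on both sides kept as optimised at B3LYP-D3(BJ)/def2-SVP, the barrier in electronic energy above the reactant at its lowest located minimum in the gas phase comes to 28.5 kcal/mol at B3LYP-D3(BJ)/def2-SVP, 25.5 kcal/mol at B3LYP-D3(BJ)/def2-TZVP, 28.4 kcal/mol at M06-2X/6-311+G(d,p), 30.1 kcal/mol at ωB97X-D/def2-TZVP and 28.2 kcal/mol at ωB97M-V/def2-TZVP.

Continuum models for two solvents come last. Going from the gas phase to the SMD (solvation model based on density) continuum model of toluene at B3LYP-D3(BJ)/def2-SVP, in electronic energy, raises the barrier, counted from the reactant at its lowest located minimum, by 3.0 kcal/mol. Going from the gas phase to the SMD (solvation model based on density) continuum model of acetonitrile at B3LYP-D3(BJ)/def2-SVP, in electronic energy, raises the barrier, counted from the reactant at its lowest located minimum, by 4.7 kcal/mol.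

The path ends with a reaction energy of 12.5 kcal/mol in electronic energy between the minima at the two ends of the path at ωB97M-V/def2-TZVP//B3LYP-D3(BJ)/def2-SVP in the gas phase. The products apart show a reaction energy of 14.3 kcal/mol in electronic energy between the separate, relaxed molecules of the two sides at ωB97M-V/def2-TZVP//B3LYP-D3(BJ)/def2-SVP in the gas phase. The blind forecast of 5.0 kcal/mol for the reaction energy in electronic energy between the separate, relaxed molecules of the two sides at ωB97M-V/def2-TZVP//B3LYP-D3(BJ)/def2-SVP in the gas phase lies 9.3 kcal/mol under the calculated value.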